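You asked which bonds form and break in this step, and the drawing gives the answer: `[Pd+:5]<-1<-2(<-[P:3](CC[P:1]2(c2ccccc2)c2ccccc2)(c2ccccc2)c2ccccc2)([c:4]2cccc(C(Nc3nc(ccc3)C)=O)n2)<-[CH:6](=[CH2:2]1)C#N>>[Pd+:5]<-1<-2<-3([C@H:6](C#N)[CH2:2][c:4]42nc(cc[cH]14)C(=O)Nc1nc(C)ccc1)<-[P:1](c1ccccc1)(c1ccccc1)CC[P:3]3(c1ccccc1)c1ccccc1`. As drawn, C4-C2 forms, Pd5-C2 breaks and Pd5-C4 loosens. What happens here is the shift of an aryl carbon from cationic palladium to a bound alkene. The atom labels on the drawing are what we will follow from here on. Both geometries and energies rest on a neural network potential, OrbMol v2.

Now read what sits on the metal. In the starting complex Pd5 bears bis(diphenylphosphino)ethane. P1 and P3 are its donor atoms, and together with Pd5 they complete a chelate ring. Pd5 also holds a pyridine ring through C4. The other carbon next to that ring's nitrogen carries an amide, and the amide nitrogen bears a second pyridine ring with a methyl group on the carbon beside its own nitrogen. Neither ring nitrogen is bonded to Pd5 in the drawing. The remaining partner is the alkene C6-C2, held side-on, with a cyano group on C6 and a bare methylene at C2. In the end structure, a chain runs from C4 through C2 to C6, and C6 is a stereocentre bonded to Pd5 that still carries its cyano group.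

The drawing leaves some things open. Which atoms stand across Pd5 from each other? At the start C4 stands across Pd5 from P1, at the end C6 from P3, and no rearranged form was calculated. Does the alkene have to turn before the step begins? At the start the alkene already lies near the plane of the other ligands, and the cost of turning it from an upright form is not counted.

Next comes the shape along the path. How far does C4 have to travel to reach C2? C4-C2 is 2.77 Å in the starting form, 2.01 Å at the top of the barrier and 1.52 Å in the final form. What happens to the bonds on the metal meanwhile? Pd5-C4 runs from 2.05 Å in the starting form to 2.14 Å at the top of the barrier, and Pd5-C2 is 2.34 Å in the starting form, 2.27 Å at the top of the barrier and 2.76 Å in the final form. C6-C2 stands at 1.44 Å at the top of the barrier, against 1.36 Å in the starting form and 1.54 Å in the final form, and at the top of the barrier Pd5-C6 is 2.12 Å, in the final form 2.09 Å. Pd5-P1 passes from 2.35 Å through 2.29 Å at the top of the barrier to 2.23 Å, while Pd5-P3 is 2.28 Å in the starting form, 2.31 Å at the top of the barrier and 2.35 Å in the final form. Where does the moved ring finish? The ring that moved stays on Pd5 at the end, side-on through C4 and its neighbour.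

Last come the energies. OrbMol v2 aims to copy ωB97M-V/def2-TZVPD; a small network taught at this level on similar steps corrected the electronic energies. The complex bears a single positive charge overall, with no counterion. Gas-phase electronic energy is meant, counted from the first minimum. The step crosses a 9.4 kcal/mol barrier. The path was traced from one initial conformer. Counted from the start, the final form is 18.8 kcal/mol lower, leaving a return barrier of 28.2 kcal/mol.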